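`C[C:2]#[N+:4][O-:5].[CH2:8]=[O:9]`

Which quantity moves along with the barrier when we change the group on C2? Let us draw one member and read it slowly before we touch any energy. We take the methyl member: `C[C:2]#[N+:4][O-:5].[CH2:8]=[O:9]>>C[C:2]1=[N:4][O:5][CH2:8][O:9]1`. On the left stand two molecules, the nitrile oxide `C[C:2]#[N+:4][O-:5]` and formaldehyde, `[CH2:8]=[O:9]`. In the nitrile oxide, C2 is joined to N4 by a triple bond as drawn, N4 carries the positive formal charge and O5 the negative one. In formaldehyde, C8 and O9 share a double bond. On the right stands one molecule, `C[C:2]1=[N:4][O:5][CH2:8][O:9]1`, with a ring of five atoms: C2, N4, O5, C8 and O9.

Walking around that ring, we can read off what has to happen. C2-O9 forms and O5-C8 forms; those are the two new bonds. O9-C8 drops to a single bond, and C2-N4 is drawn double on the right where it is triple on the left. C8 ends up as a methylene between two oxygens. All four members make these connections, and in all four the reacting atoms form a ring of five atoms at the transition state.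

What differs, then? The group on C2, and nothing else. We write the four nitrile oxides in a column: `C[C:2]#[N+:4][O-:5]`, `[O-:5][N+:4]#[C:2]Br`, `[O-:5][N+:4]#[C:2]Cl` and `[CH:2]#[N+:4][O-:5]`. Formaldehyde stays the partner throughout. The group sits one bond from C2, the carbon that receives O9, and three bonds from O5, the oxygen that goes to C8. As drawn, the members fall into three groups by the atom attached to C2: a carbon in the methyl member, a halogen in the bromo and chloro members, and a hydrogen in the hydrogen member.

That leaves us with open questions, and we take them one at a time. How high is the barrier in each member? How long are the new bonds at the saddle point? How far have they come there, and how evenly? What is the reaction energy?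

We need a footing for the energies. The level is ωB97M-V/def2-TZVP//B3LYP-D3(BJ)/def2-SVP in the gas phase and the energies are given in electronic energy, unless something else is named; a barrier is counted from the separated molecules.

We begin with the barriers, in pairs. In the calculation, the barrier in electronic energy above the separated molecules at ωB97M-V/def2-TZVP//B3LYP-D3(BJ)/def2-SVP in the gas phase for the methyl member, 8.6 kcal/mol, and that for the bromo member, 9.4 kcal/mol, are about the same. For our other pair the calculation finds that the barrier in electronic energy above the separated molecules at ωB97M-V/def2-TZVP//B3LYP-D3(BJ)/def2-SVP in the gas phase for the chloro member, 7.7 kcal/mol, is lower than that for the hydrogen member, 13.2 kcal/mol. Over the four members the computed barriers span a range of 5.5 kcal/mol between the lowest and the highest value of the barrier in electronic energy above the separated molecules at ωB97M-V/def2-TZVP//B3LYP-D3(BJ)/def2-SVP in the gas phase in the series.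

With the heights on the board, we move to the geometry of the saddle point. We start with the bond at the carbon that carries the group. How long is C2-O9 as the system passes the top? In rising order of the length of C2-O9 at the transition state: the hydrogen member, 1.96 Å; the bromo member, 2.00 Å, and the methyl member, 2.00 Å, and the chloro member, 2.02 Å, about the same. Then comes the other new bond, at the oxygen end of the nitrile oxide. We write down O5-C8 at 2.12 Å at the transition state of the hydrogen member and O5-C8 at 2.12 Å at the transition state of the chloro member. Beside them go O5-C8 at 2.06 Å at the transition state of the methyl member and O5-C8 at 2.09 Å at the transition state of the bromo member.

Lengths are one ruler; bond orders are another. The bond orders are of Wiberg's kind, in the IAO basis, at B3LYP-D3(BJ)/def2-SVP. Where on the path do the four saddle points sit? The transition state is early in all four members. How far have the two new bonds come, member by member? The two forming bonds have made 31% of their change in bond order on average at the transition state of the hydrogen member, and the two forming bonds have made 31% of their change in bond order on average at the transition state of the methyl member. Beside those we note that the two forming bonds have made 28% of their change in bond order on average at the transition state of the chloro member, and that the two forming bonds have made 29% of their change in bond order on average at the transition state of the bromo member.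

How evenly do the two bonds change? In rising order of the synchronicity at the transition state: the methyl member, 0.89, and the bromo member, 0.91, and the chloro member, 0.91, about the same; the hydrogen member, 0.97. Which of the two new bonds has come further? Two members get a line of their own here. O5-C8 and C2-O9 are about equally far along at the transition state of the hydrogen member, and at the transition state of the chloro member, O5-C8 and C2-O9 are about equally far along.

We still have the whole reaction to look at, from the separate molecules on the left to the ring on the right. In the calculation, in rising order of the reaction energy in electronic energy between the separate, relaxed molecules of the two sides at ωB97M-V/def2-TZVP//B3LYP-D3(BJ)/def2-SVP in the gas phase: the chloro member, -50.9 kcal/mol; the bromo member, -47.5 kcal/mol; the methyl member, -44.1 kcal/mol; the hydrogen member, -41.9 kcal/mol. Does the reaction energy go along with the barrier here? Among the four members, in every pair that differs in both, the lower barrier in electronic energy above the separated molecules at ωB97M-V/def2-TZVP//B3LYP-D3(BJ)/def2-SVP in the gas phase goes with the lower reaction energy between the separate, relaxed molecules of the two sides.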